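`O=[C:3]1[O:6][C@@H:9]2[CH:2]=[CH:8][C@@:4]1(C(F)(F)F)[CH:10]=[C:1]2Br>>O=[C:3]=[O:6].FC(F)(F)[c:4]1[cH:8][cH:2][cH:9][c:1](Br)[cH:10]1`

`O=[C:3]1[O:6][C@@H:9]2[CH:2]=[CH:8][C@@:4]1(Cl)[CH:10]=[C:1]2Br>>O=[C:3]=[O:6].Cl[c:4]1[cH:8][cH:2][cH:9][c:1](Br)[cH:10]1`

The pair shown is made of two reactions of a single class: from left to right as drawn, a retro-Diels-Alder loss of carbon dioxide from the bicyclic adduct of a 2-pyrone and an alkyne each time.

The trifluoromethyl member carries a trifluoromethyl group on C4 where the chloro member carries a chlorine atom, and nothing else differs between the two structures. On the left-hand side of each reaction stands one bicyclic molecule. Its carbon ring runs C4, C8, C2, C9, C1, C10, with double bonds at C8-C2 and C10-C1 and a bromine atom on C1, and a bridge of C3, bearing its carbonyl oxygen, and O6 spans the ring from C4 to C9. On the right-hand side stand two separate molecules: carbon dioxide, which holds C3 and O6, and a benzene ring with bromine on C1 and the varied group on C4. Two bonds break, C4-C3 and C9-O6, and no bond joins atoms that are unconnected on the left. O6-C3 rises to a double bond. C4-C8, C4-C10, C2-C9 and C9-C1 gain double-bond character in the benzene ring, where C8-C2 and C10-C1 are drawn as ring bonds like the others. The varied group is bonded to C4 on both sides, so it sits on an atom whose bonds change: on the left C4 also holds C3, C8 and C10, on the right C8 and C10 alone. C9, the other end of the bridge, lies para to C4 on the right.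

The reaction energies compared are electronic ones, for the gas phase; a difference of 1.0 kcal/mol or less is too close to call; above that, the lower reaction energy is the more negative or less positive one; the four numbers rest on the structures optimised at B3LYP-D3(BJ)/def2-SVP; a reaction energy is, for both members, the difference between the separate, relaxed molecules of the two sides, left-hand side subtracted from right-hand side. For the reaction energy at B3LYP/def2-SVP the calculation returns -57.2 kcal/mol for the trifluoromethyl member and -59.7 kcal/mol for the chloro member, so that the chloro member lies 2.5 kcal/mol lower. The reaction energies at B3LYP-D3(BJ)/def2-SVP are -50.7 kcal/mol (the trifluoromethyl member) and -53.6 kcal/mol (the chloro member); the difference comes to 2.9 kcal/mol, and the lower value belongs to the chloro member. The difference, the chloro member's reaction energy less the trifluoromethyl member's, is what a formal exchange would cost or give: the chloro member's reaction forwards together with the trifluoromethyl member's backwards. The trifluoromethyl member's reaction energy shifts by +6.5 kcal/mol between B3LYP/def2-SVP and B3LYP-D3(BJ)/def2-SVP; the chloro member's shifts by +6.1 kcal/mol; the difference reads -2.5 kcal/mol at B3LYP/def2-SVP and -2.9 kcal/mol at B3LYP-D3(BJ)/def2-SVP and so changes by 0.4 kcal/mol. For this class the count runs over 326 pairs, which draw on 245 reactions: by size, reaction energies shift by 5.8 kcal/mol in the median and differences change by 0.2 kcal/mol; eight in ten differences change by no more than 0.4 kcal/mol; ranking is possible at B3LYP/def2-SVP for 248 pairs: at B3LYP-D3(BJ)/def2-SVP the ranking comes out the same in 236, opposite in none, too close to call in 12; this pair is part of that count. Looking ahead to the next pair of this class, take the difference at B3LYP-D3(BJ)/def2-SVP to be its value at B3LYP/def2-SVP: within 0.4 kcal/mol of that value eight times out of ten; the ranking is kept in 236 of 248 ranked pairs; for a single reaction energy the median shift is 5.8 kcal/mol, two times the difference's 0.2 kcal/mol or more; the 0.4 kcal/mol reflects how the differences scatter, not how accurate either level is. This pair: a change of 0.4 kcal/mol in the difference, within the 0.4 kcal/mol that covers eight pairs in ten; and the chloro member keeps the lower reaction energy from B3LYP/def2-SVP to B3LYP-D3(BJ)/def2-SVP.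

How often such an estimate holds was counted on some computed cases of the class; for further cases it may hold less often.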